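The groups at the reacting atoms can be read off the drawing: `CCO[C:5](C)=[CH2:10].C[C:3](=[O:9])[O:2][OH:4]>>CCO[C@:5]1(C)[CH2:10][O:4]1.C[C:3]([OH:9])=[O:2]`.

The step drawn here, read from left to right, is an epoxidation of an alkene by a peracid (the Prilezhaev reaction).

What sits at the two carbons of the double bond in the alkene? C5 bears a methyl group and an ethoxy group, attached through the ethoxy oxygen. C10 is a methylene end with two hydrogens and no further group. Both substituents stand on C5.

What sits around the peroxide link of the peracid? C3 carries a methyl group, a doubly bonded O9 and a singly bonded O2. O2 is joined to O4, and O4 bears H4, the one hydrogen on oxygen in this molecule. The link O4-O2 has the carbonyl carbon C3 beyond one oxygen and H4 on the other.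

Which atom of the peracid goes over to the alkene? It is O4. C10-O4 forms and C5-O4 forms, giving O4 two new partners. O4-O2 breaks, and this parts O4 from the peracid.

What becomes of H4? O4-H4 breaks and H4-O9 forms: the carbonyl oxygen of the peracid takes this hydrogen.

Which bonds keep their atoms and change in order? C10-C5 drops to a single bond. C3-O9 drops to a single bond. O2-C3 rises to a double bond.

What is new on the right side? A three-membered ring of two carbons and one oxygen now stands where the double bond was, and its substituted carbon is a stereocentre, drawn in one configuration. Beside it stands a carboxylic acid, with O9 as its hydroxyl oxygen and O2 as its carbonyl oxygen.

Counted from the separated molecules; in this class two molecules meet at the saddle point; all at B3LYP-D3(BJ)/def2-SVP, geometries and harmonic frequencies too, as ideal gases at 298.15 K and 1 atm each. Added here are the changes in zero-point energy and thermal enthalpy and the entropy term, which is minus the temperature times the change in entropy. A correction of +11.0 kcal/mol leads from 8.2 kcal/mol in electronic energy to 19.2 kcal/mol in free energy. Two molecules become one unit at the saddle point, so free motion turns into vibration: the entropy term alone comes to +10.8 kcal/mol. Four in five of 177 counted reactions of the class show a correction from +10.2 kcal/mol to +11.8 kcal/mol, median +10.8 kcal/mol; here it lies inside that range. Among these reactions a correction of +10.8 kcal/mol brought the electronic barrier to the one in free energy, within a margin of 1.0 kcal/mol, in at least four cases in five. Here: 19.0 kcal/mol by the sum, 19.2 kcal/mol by the calculation: 0.2 kcal/mol apart, inside the margin.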